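How high is the barrier when this rhodium hydride hands its hydrogen to the alkene it holds? Begin with the drawing.

`[RhH:4]<-1(<-[P](C)(C)C)(<-[C-]#[O+])(<-[CH:2](CN[S@@+](c2ccc(cc2)C)([O-])=NC(=O)Nc2ccc(cc2)Cl)=[CH2:1]1)<-[C-:3]#[O+]>>[Rh:4](<-[C-:3]#[O+])(<-[P](C)(C)C)([C@@H:2]([CH3:1])CN[S@+](=NC(Nc1ccc(Cl)cc1)=O)([O-])c1ccc(cc1)C)<-[C-]#[O+]`

What happens here is a hydride shift from rhodium to the end carbon of a bound alkene. At the start Rh4 holds trimethylphosphine and two carbon monoxide ligands. The same metal carries H4 and holds C1 and C2 side-on. C2 carries a side arm, a methylene leading through a nitrogen to a sulfur that bears a methylphenyl ring, an oxygen and another nitrogen on a urea chain ending in a chlorophenyl ring. As drawn, C1-H4 forms, and Rh4-H4 and Rh4-C1 break. The alkene starts turned across the bond from Rh4 to H4 and must line up on the way. Both geometries and energies were produced by the neural network potential OrbMol v2.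

A forecaster was given the structures, the kind of step and a remark on the starting form, and no number. It read the start as a crowded rhodium hydride whose electron-rich phosphine fed back-donation into the alkene, while the carbon monoxides competed for the same density. It reasoned that turning the alkene into line with the metal-hydrogen bond would cost part of that back-bonding, and that the turn and the transfer together would make up most of the barrier. It placed that barrier somewhat above the one for a plain terminal alkene, because rhodium stayed on the substituted C2 and the side arm crowded the metal, though the polar sulfur-nitrogen unit might offer some stabilising contacts at the saddle point. For the product, a branched alkyl on an unsaturated metal, it weighed the new carbon-hydrogen bond against the lost metal-hydrogen bond and the lost hold on the alkene, and it looked for only mild exothermicity. At the transition state it pictured an ordinary late-metal hydride migration, with the hydrogen still firmly on rhodium and the new carbon-hydrogen distance still long.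

OrbMol v2 approximates ωB97M-V/def2-TZVPD; a small network trained at that level on similar steps corrected the electronic energies. Now to the energies. The scale is gas-phase electronic energy, from the starting minimum. The step demands a climb of 16.3 kcal/mol to the saddle point. The path was traced from one starting conformer. On the barrier the forecaster gave 12.0 kcal/mol, which is 4.3 kcal/mol too low. Forms with the ligands rearranged were not computed. The second minimum sits 7.8 kcal/mol below the first. The path also carries a return barrier of 24.1 kcal/mol. On end minus start the forecaster named -4.0 kcal/mol, which is 3.8 kcal/mol too high. Zero-point energy is not part of the electronic energies, and a hydrogen moves in this step.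

Follow H4 itself. Rh4-H4 moves from 1.56 Å in the first minimum to 1.62 Å at the saddle. On Rh4-H4 in the transition structure the forecaster offered 1.64 Å, which is 0.02 Å too long. C1-H4 passes from 1.62 Å at the transition state to 1.09 Å in the second minimum. For C1-H4 at the saddle the forecast stood at 1.72 Å, 0.10 Å too long. Then come the metal contacts. Rh4-C1 is 2.23 Å at the saddle point, and Rh4-C2 stands at 2.11 Å in the transition state. The angle C2-Rh4-H4 measures 78° at the transition state, and the angle Rh4-H4-C1 measures 87° in the transition structure. In the first minimum Rh4-C3 is 1.93 Å, at the transition state 1.91 Å. Last, turn to the alkene carbons. In the first minimum C2-C1 is 1.40 Å, at the saddle point 1.43 Å, in the second minimum 1.53 Å.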